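`CC1(C)C[C@H:2]2[C:4](=O)[O:9][C@@H:8]1[CH:1]=[CH:7]2>>O=[C:4]=[O:9].CC1(C)C[CH:2]=[CH:7][CH:1]=[CH:8]1`

`CO[C@@]1(C)C[C@@H:2]2[C:4](=O)[O:9][C@H:8]1[CH:1]=[CH:7]2>>O=[C:4]=[O:9].CO[C@@]1(C)C[CH:2]=[CH:7][CH:1]=[CH:8]1`

The two reactions shown share their class: either one, taken from left to right as drawn, is a retro-Diels-Alder loss of carbon dioxide from the bicyclic adduct of a 2-pyrone and an alkene.

Both reactions begin with one molecule and end with two, and the same atoms change their bonds in each. The left-hand side has a six-membered carbocycle, two opposite positions of which are spanned by a bridge of one carbonyl carbon and one ring oxygen. The right-hand side has carbon dioxide and a six-membered carbocyclic diene. The bridge is attached to the ring at C2 through C4 and at C8 through O9. C2-C4 and C8-O9 break. C4 and O9 belong to the carbon dioxide on the right-hand side, where O9-C4 rises to a double bond. In the ring, C2-C7 and C1-C8 each rise to a double bond, and C7-C1 drops to a single bond. The group that differs stands on the ring carbon bonded to C8. In the methyl member, that carbon bears two methyl groups; in the methoxy member, it bears one methyl group and one methoxy group. This carbon is next to C8 on both sides, and a methylene separates it from C2.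

A reaction energy is, for both members, the difference between the separate, relaxed molecules of the two sides, left-hand side subtracted from right-hand side; lower means further towards the negative; at 1.0 kcal/mol or less apart, two reaction energies are too close to call; the structures of reactants and products were optimised once, at B3LYP-D3(BJ)/def2-SVP, and their harmonic frequencies come from that level too; what is compared throughout is the reaction energy at B3LYP-D3(BJ)/def2-SVP in the gas phase; the zero-point-corrected energy of a molecule is its electronic energy together with what its harmonic vibrations hold at absolute zero.

Taken in electronic energy, the reaction energy is -3.0 kcal/mol in the methyl member's case and -4.4 kcal/mol in the methoxy member's; the difference comes to 1.4 kcal/mol, and the lower value belongs to the methoxy member.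

In the zero-point-corrected energy, -6.8 kcal/mol is computed as the reaction energy of the methyl member, -8.1 kcal/mol as that of the methoxy member: a difference of 1.3 kcal/mol, and the methoxy member lies lower.

The methoxy member's reaction energy less the methyl member's equals the energy of an exchange on paper, in which the methoxy member's reaction runs forwards and the methyl member's backwards.

The methyl member's reaction energy shifts by -3.8 kcal/mol between electronic energy and the zero-point-corrected energy; the methoxy member's shifts by -3.7 kcal/mol; that takes the difference from -1.4 kcal/mol to -1.3 kcal/mol: a change of 0.1 kcal/mol.

From 109 reactions of this class 107 pairs were formed and counted: signs aside, the median is 3.7 kcal/mol for a reaction energy's shift and 0.1 kcal/mol for a difference's change, and 0.2 kcal/mol bounds the change in eight pairs out of ten; a lower member is named in electronic energy in 50 pairs; in the zero-point-corrected energy that member stays lower in 48, gives way in none, and the call is too close in 2; this pair was itself counted for the class.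

Looking ahead to the next pair of this class, the difference in the zero-point-corrected energy can be put equal to the one in electronic energy, a rule that is off by 0.2 kcal/mol or less eight times out of ten; of the 50 ranked pairs the ranking survives in 48; single reaction energies are shifted at least twice as much, 3.7 kcal/mol against 0.1 kcal/mol in the median; the 0.2 kcal/mol reflects how the differences scatter, not how accurate the harmonic treatment is.

For this pair the rule is off by 0.1 kcal/mol, a miss within the 0.2 kcal/mol that covers eight pairs in ten; and the methoxy member keeps the lower reaction energy from electronic energy to the zero-point-corrected energy.

How often such an estimate holds was counted on some computed cases of the class; for further cases it may hold less often.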